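Two molecules stand on the left of this scheme, and the groups on their reacting atoms can be read straight off it: `C/[N+:2]([CH2-:5])=[CH:3]\[C:6](C)=O.C[C:1]#[C:7]c1ccoc1>>C[N:2]1[CH2:5][C:7](c2ccoc2)=[C:1](C)[C@H:3]1[C:6](C)=O`.

In the molecule with the nitrogen, N2 carries a methyl group and a positive formal charge. C5 is a methylene end with a negative formal charge. C3, doubly bonded to N2, carries one hydrogen and is joined to C6, the carbon of a carbonyl group that also bears a methyl group. In the alkyne, C1 and C7 are the two ends of the triple bond. C1 bears a methyl group and C7 bears a furan ring.

Which bonds must form? C3-C1 forms, and C5-C7 forms. C1-C7 is drawn triple on the left and double on the right, and N2-C3 goes from double to single. The product holds a five-membered ring with one nitrogen atom in it. Each group stays where it was: the methyl group on C1, the furan ring on C7, the carbonyl group on C3.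

The step drawn here, read from left to right, is a 1,3-dipolar cycloaddition of an azomethine ylide to an alkyne.

The saddle point of this step, with the C6 carbonyl group s-cis to the reacting N2-C3 double bond, and the minima on both sides were optimised at B3LYP-D3(BJ)/def2-SVP. Every other level named below is a single point on those structures. What is open can be put as questions. How high is the barrier at each level? What reaction energy belongs to each? How far does each single-point barrier stand from the value at the level of the geometry?

Start with the barrier. What follows is electronic energy at B3LYP-D3(BJ)/def2-SVP in the gas phase, with each barrier counted from the separated molecules, wherever nothing else is named. For the optimised structures, the calculation finds a barrier of 4.3 kcal/mol at B3LYP-D3(BJ)/def2-SVP in the gas phase, in electronic energy, above the separated molecules.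

What do the single points give? The initial one yields a barrier of 5.2 kcal/mol at M06-2X/6-31G(d)//B3LYP-D3(BJ)/def2-SVP in the gas phase, in electronic energy, above the separated molecules. The next changes the basis set alone and comes to a barrier of 8.2 kcal/mol at M06-2X/def2-TZVP//B3LYP-D3(BJ)/def2-SVP in the gas phase, in electronic energy, above the separated molecules. The last keeps that basis set, with another functional, and arrives at a barrier of 7.0 kcal/mol at ωB97M-V/def2-TZVP//B3LYP-D3(BJ)/def2-SVP in the gas phase, in electronic energy, above the separated molecules.

Now the two ends of the step: how do product and reactants stand to one another at each level? The optimised minima give a reaction energy of -69.5 kcal/mol at B3LYP-D3(BJ)/def2-SVP in the gas phase, in electronic energy, between the separate, relaxed molecules of the two sides. The single points, in the same order, begin with a reaction energy of -75.6 kcal/mol at M06-2X/6-31G(d)//B3LYP-D3(BJ)/def2-SVP in the gas phase, in electronic energy, between the separate, relaxed molecules of the two sides. Then comes a reaction energy of -67.7 kcal/mol at M06-2X/def2-TZVP//B3LYP-D3(BJ)/def2-SVP in the gas phase, in electronic energy, between the separate, relaxed molecules of the two sides. The series closes with a reaction energy of -74.3 kcal/mol at ωB97M-V/def2-TZVP//B3LYP-D3(BJ)/def2-SVP in the gas phase, in electronic energy, between the separate, relaxed molecules of the two sides.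

That leaves the distance of each barrier from the value at the level of the geometry. Taking the levels in the same order, from B3LYP-D3(BJ)/def2-SVP to M06-2X/6-31G(d)//B3LYP-D3(BJ)/def2-SVP the barrier, counted from the separated molecules, moves by 0.9 kcal/mol: the two values count as about the same; both barriers are in electronic energy in the gas phase. Next, from B3LYP-D3(BJ)/def2-SVP to M06-2X/def2-TZVP//B3LYP-D3(BJ)/def2-SVP the barrier, counted from the separated molecules, rises by 3.9 kcal/mol; both barriers are in electronic energy in the gas phase. And for the last single point, from B3LYP-D3(BJ)/def2-SVP to ωB97M-V/def2-TZVP//B3LYP-D3(BJ)/def2-SVP the barrier, counted from the separated molecules, rises by 2.7 kcal/mol; both barriers are in electronic energy in the gas phase.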